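At the reactant end of the path two separate molecules stand, and no bond joins them. The step as drawn is `COC(=O)C[N+:5](=[CH2:9])[O-:6].C1C[CH:2]=[CH:8]1>>COC(=O)C[N:5]1[CH2:9][C@@H:8]2CC[C@@H:2]2[O:6]1`. As drawn, from left to right, this step is a 1,3-dipolar cycloaddition of a nitrone to an alkene.

One partner, `COC(=O)C[N+:5](=[CH2:9])[O-:6]`, holds a chain of three atoms: the methylene carbon C9, double-bonded to the nitrogen N5, and the oxygen O6, singly bonded to N5. N5 carries a formal positive charge and O6 a formal negative one. N5 also bears a side chain, a methylene group attached to the methyl ester.

The other partner, `C1C[CH:2]=[CH:8]1`, is a four-membered ring whose only double bond joins C2 and C8. The two remaining ring atoms are methylene carbons.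

Reading across the arrow, two bonds form: C9-C8 and O6-C2. The ends of the chain of three atoms attach to the two alkene carbons, so a five-membered ring closes, built from N5, C9, C8, C2 and O6. This ring shares the C8-C2 edge with the four-membered ring, which stays in the molecule. C9-N5 drops to a single bond, C8-C2 drops to a single bond, and the formal charges on N5 and O6 are gone.

For the energies, unless something else is named, an energy here is an electronic energy at B3LYP-D3(BJ)/def2-SVP in the gas phase and a barrier is counted from the complex of the two partners. For the bonds, by bond order is meant the Wiberg bond order in the IAO basis, by charge the IAO charge. The atoms to watch are C9 and C8, and O6 and C2, the two pairs that the new bonds join. The point at 4% of the stretch of the path in which the bonds change has an electronic energy at B3LYP-D3(BJ)/def2-SVP in the gas phase of 4.2 kcal/mol above the complex of the two partners, with 2.69 Å for C9-C8 (bond order 0.06), 2.55 Å for O6-C2 (0.07).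

Where on the path does the transition state lie? The transition state comes at 43% of the stretch of the path in which the bonds change.

How high does it stand? The climb to it comes out as a barrier of 11.9 kcal/mol above the complex of the two partners, in electronic energy at B3LYP-D3(BJ)/def2-SVP in the gas phase. Beside that stands a barrier of 15.2 kcal/mol above the complex of the two partners, in electronic energy at ωB97M-V/def2-TZVP//B3LYP-D3(BJ)/def2-SVP in the gas phase.

How far have C9-C8 and O6-C2 come there? At the transition state the two forming bonds stand, on average, at 35% of their change in bond order; under 40% counts as early and over 60% as late, so it is early; the per cent of the stretch measures something else, the place on the way. Along the path the bonds change in one stage. The transition state is endo: the rest of the alkene's ring, the ring that holds C8 and C2, points to the side of N5, the dipole's middle atom.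

The next place to look is again at C9 and C8, and at O6 and C2. The point at 96% of the stretch of the path in which the bonds change has an electronic energy at B3LYP-D3(BJ)/def2-SVP in the gas phase of 26.2 kcal/mol below the complex of the two partners, with 1.59 Å for C9-C8 (bond order 0.96), 1.61 Å for O6-C2 (0.86). At 96% of that stretch the path is not yet at its end: the energy there lies 9.1 kcal/mol above the minimum at the product end of the path. The whole step has a reaction energy of -35.3 kcal/mol between the minima at the two ends of the path, in electronic energy at B3LYP-D3(BJ)/def2-SVP in the gas phase.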